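`C[C:2](=O)[O:3]/[CH:8]=[CH:9]\[CH:5]=[N:6]\c1ccc([N+](=O)[O-])cc1>>C[C:2](=O)[N:6](c1ccc([N+](=O)[O-])cc1)/[CH:5]=[CH:9]\[CH:8]=[O:3]`

`C[C:2](=O)[O:3]/[CH:8]=[CH:9]\[CH:5]=[N:6]\c1ccccc1>>C[C:2](=O)[N:6](c1ccccc1)/[CH:5]=[CH:9]\[CH:8]=[O:3]`

The two reactions drawn here belong to one class: read from left to right, each is a 1,5-shift of an acyl group from oxygen to nitrogen.

The single change between the two structures is one group on the benzene ring: the nitro member carries a nitro group on the ring carbon across from the carbon bonded to N6, and the hydrogen member carries a hydrogen atom at that position. This position lies further off from the reacting atoms: it is neither on N6, which gains a bond, nor on the ring carbon next to N6.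

The rest of the drawing is shared. Each reactant is an enol acetate joined to an imine. An acetyl group, with C2 as its carbonyl carbon, sits on O3, and O3 is bonded to C8. C8 is double-bonded to C9, C9 is joined to C5, and C5 is double-bonded to N6, which bears the aryl ring.

In both reactions, N6-C2 forms and O3-C2 breaks in the same step. The acetyl group thereby passes from O3 to N6. Along the chain, C8-O3 rises to a double bond, and so does C5-C9, while C9-C8 and N6-C5 each drop to a single bond.

Each product is an amide: N6 holds the acetyl group, the aryl ring and C5. C5 is double-bonded to C9, and C9 is joined to C8, an aldehyde carbon with O3 as its carbonyl oxygen.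

For either member a barrier is the height above the reactant at its lowest located minimum; at 1.0 kcal/mol or less a gap counts as too close to call; the numbers compared are electronic energies in the gas phase; the energies at both levels rest on the geometries optimised at B3LYP-D3(BJ)/def2-SVP.

The nitro member comes to a barrier of 14.2 kcal/mol at B3LYP-D3(BJ)/def2-SVP, the hydrogen member to one of 12.9 kcal/mol: the hydrogen member has the lower barrier, by 1.3 kcal/mol.

At ωB97M-V/def2-TZVP the calculation gives 17.3 kcal/mol for the nitro member and 15.6 kcal/mol for the hydrogen member; the gap is 1.7 kcal/mol, and the lower barrier is the hydrogen member's.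

The nitro member's barrier moves by +3.1 kcal/mol from B3LYP-D3(BJ)/def2-SVP to ωB97M-V/def2-TZVP, the hydrogen member's by +2.7 kcal/mol; the hydrogen member's barrier less the nitro member's makes a gap of -1.3 kcal/mol before the change and of -1.7 kcal/mol after, a move of 0.4 kcal/mol.

Across 171 counted pairs of 150 reactions in this class, a gap moves by 0.5 kcal/mol in the median where a barrier moves by 2.8 kcal/mol (sizes alone), and by 1.2 kcal/mol or less in eight pairs of ten; of the 104 pairs whose gap is called at B3LYP-D3(BJ)/def2-SVP, the order at ωB97M-V/def2-TZVP is the same in 94, the reverse in none and too close to call in 10; the count takes in this pair too.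

If a further pair of this class is in question, the gap at ωB97M-V/def2-TZVP is usually found within 1.2 kcal/mol of the gap at B3LYP-D3(BJ)/def2-SVP; the barriers themselves move at least twice as far: 2.8 kcal/mol in the median against 0.5 kcal/mol; these numbers are on the change of level alone, not on how true either level is.

Here the gap moves by 0.4 kcal/mol, which is within the allowance of 1.2 kcal/mol; and the order stands: the lower barrier is the hydrogen member's at B3LYP-D3(BJ)/def2-SVP and at ωB97M-V/def2-TZVP.

How often such an estimate holds was counted on some computed cases of the class; for further cases it may hold less often.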